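At the reactant end of the path every bond still stands as drawn, and the step on the page is `CS[C:9]1=[CH:1][C@H:4]2[CH:5]=[CH:8][C@:6]1(C)[O:2][C:10]2=O>>CS[c:9]1[c:6](C)[cH:8][cH:5][cH:4][cH:1]1.O=[C:10]=[O:2]`. The step drawn here, read from left to right, is a retro-Diels-Alder loss of carbon dioxide from the bicyclic adduct of a 2-pyrone and an alkyne.

Take the starting material, `CS[C:9]1=[CH:1][C@H:4]2[CH:5]=[CH:8][C@:6]1(C)[O:2][C:10]2=O`, and walk round it atom by atom. Two carbons are the bridgeheads, C4 and C6, and three two-atom bridges run between them. One bridge is C1 and C9, joined by a drawn double bond, with C1 tied to C4 and C9 tied to C6. A second bridge is C5 and C8, also joined by a drawn double bond, with C5 tied to C4 and C8 tied to C6. The third is the ester link, C10 and O2: C10 carries the carbonyl oxygen and is tied to C4, and O2 is tied to C6.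

Now the groups on those atoms. C4 carries one hydrogen. C6 carries a methyl group and holds the ester oxygen as well. C9, the neighbour of C6 on the first bridge, carries a methylthio group, with its sulfur joined directly to C9. C1, C5 and C8 each carry one hydrogen.

The drawing has two bonds breaking and none forming. C4-C10 breaks, between the carbonyl carbon and its bridgehead. C6-O2 breaks, between the ester oxygen and the bridgehead with the methyl group. The ester bridge leaves whole as carbon dioxide, `O=[C:10]=[O:2]`. O2-C10 rises to a double bond.

The six remaining carbons, C1, C4, C5, C6, C8 and C9, make up the benzene ring of `CS[c:9]1[c:6](C)[cH:8][cH:5][cH:4][cH:1]1`. C4-C5, C4-C1, C8-C6 and C6-C9, drawn single in the starting material, gain double-bond character in that ring. C1-C9 and C5-C8, drawn double in the starting material, are bonds of the same benzene ring. In the product the methyl group is still on C6 and the methylthio group is still on C9, on adjacent ring carbons. C1, C4, C5 and C8 each keep their one hydrogen.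

Counted from the minimum at the reactant end of the path, the energies are electronic, at B3LYP-D3(BJ)/def2-SVP in the gas phase; how far a bond has come is measured by the share made of its change in Wiberg bond order from end to end of the path. The step has a barrier of 14.0 kcal/mol and a reaction energy of -51.4 kcal/mol. At the saddle point C4-C10 measures 1.73 Å (bond order 0.67) and C6-O2 measures 1.95 Å (bond order 0.42). The 372 steps of its class, computed alike, have a median of 39% for how far the two breaking bonds have come at the saddle point, and eight of ten lie between 36% and 41%; here it is 39% on the mean: this step lies inside that span. Halved at the median of their reaction energies, -53.4 kcal/mol, these steps show a median of 39% at the saddle points of the more downhill half and of 39% in the other half: within a point of each other: in this class the two halves do not part; this step is of the less downhill half. Three classes computed alike, in the order of their median reaction energies, each with that median and with the median of how far the bonds have come at its saddle points: this step's class, 372 steps: -53.4 kcal/mol, 39%; a 1,3-dipolar cycloaddition of a diazo compound to a thiocarbonyl group, 64 steps: -21.1 kcal/mol, 32%; an ester pyrolysis (syn elimination of an acid from a carboxylic or carbonic ester), 220 steps: +8.8 kcal/mol, 53%. In 0 of every 100 steps of this step's class the bond that stands in C4-C10's place is further along at the saddle point than the one in C6-O2's, in 83 the other way round; in 17 the two are level or no call can be made; in this step C6-O2 is the further along. On a next step of this step's class allow for 3 points to either side of the class's median: eight of ten or more of its steps lie within that.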